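The reaction as drawn is `CC[C:2]#[N+:5][CH-:1]/[C:3](C)=[N:4]/c1ccco1>>CC[c:2]1[n:5][cH:1][c:3](C)[n:4]1-c1ccco1`. An ethyl group sits on C2, the carbon at one end of the chain C2, N5, C1, C3, N4. A furan ring is attached to N4, the atom at the other end, through the ring carbon next to its oxygen. C3 carries a methyl group and a double bond to N4, and C1 carries one hydrogen. The formal charges stand on neighbouring atoms: positive on N5, negative on C1. C2 and N4 are the two chain ends, so a ring closes when C2-N4 forms, and this is the one new bond in the drawing. In the product as drawn, C1-C3 rises to a double bond and C3-N4 drops to a single bond. C2-N5, drawn triple in the reactant, is a ring bond in the product. The imidazole of the product has five ring atoms.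

The step drawn here, read from left to right, is a ring closure of a C-imidoyl nitrile ylide to an imidazole.

The saddle point and the minima on both sides were optimised at B3LYP-D3(BJ)/def2-SVP, and every other level is a single point on those structures. How high is the barrier to this closure, and how far does the number differ from level to level? For the energies, unless something else is named, an energy here is an electronic energy at B3LYP-D3(BJ)/def2-SVP in the gas phase and a barrier is counted from the minimum at the reactant end of the path. On the optimised path, the closure of the ring costs a barrier of 1.4 kcal/mol at B3LYP-D3(BJ)/def2-SVP in the gas phase, in electronic energy, above the minimum at the reactant end of the path. The first single point gives a barrier of 1.9 kcal/mol at M06-2X/def2-TZVP//B3LYP-D3(BJ)/def2-SVP in the gas phase, in electronic energy, above the minimum at the reactant end of the path. The second gives a barrier of 1.5 kcal/mol at PBE0-D3(BJ)/def2-TZVP//B3LYP-D3(BJ)/def2-SVP in the gas phase, in electronic energy, above the minimum at the reactant end of the path. The remaining two single points, which differ in basis set alone, come to a barrier of 0.8 kcal/mol at ωB97X-D/6-311+G(d,p)//B3LYP-D3(BJ)/def2-SVP in the gas phase, in electronic energy, above the minimum at the reactant end of the path and a barrier of 0.9 kcal/mol at ωB97X-D/def2-SVP//B3LYP-D3(BJ)/def2-SVP in the gas phase, in electronic energy, above the minimum at the reactant end of the path.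

What separates the two ends of the path? The optimised structures themselves give a reaction energy of -50.4 kcal/mol at B3LYP-D3(BJ)/def2-SVP in the gas phase, in electronic energy, between the minima at the two ends of the path. The first two single points, in the same order as above, give a reaction energy of -57.3 kcal/mol at M06-2X/def2-TZVP//B3LYP-D3(BJ)/def2-SVP in the gas phase, in electronic energy, between the minima at the two ends of the path and a reaction energy of -56.3 kcal/mol at PBE0-D3(BJ)/def2-TZVP//B3LYP-D3(BJ)/def2-SVP in the gas phase, in electronic energy, between the minima at the two ends of the path. The remaining pair gives a reaction energy of -59.4 kcal/mol at ωB97X-D/6-311+G(d,p)//B3LYP-D3(BJ)/def2-SVP in the gas phase, in electronic energy, between the minima at the two ends of the path and a reaction energy of -61.0 kcal/mol at ωB97X-D/def2-SVP//B3LYP-D3(BJ)/def2-SVP in the gas phase, in electronic energy, between the minima at the two ends of the path.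

How large is each shift of the barrier against the level of the geometry? For the first single point, from B3LYP-D3(BJ)/def2-SVP to M06-2X/def2-TZVP//B3LYP-D3(BJ)/def2-SVP the barrier, counted from the minimum at the reactant end of the path, moves by 0.5 kcal/mol: the two values count as about the same; both barriers are in electronic energy in the gas phase. Turning to the second, from B3LYP-D3(BJ)/def2-SVP to PBE0-D3(BJ)/def2-TZVP//B3LYP-D3(BJ)/def2-SVP the barrier, counted from the minimum at the reactant end of the path, moves by 0.1 kcal/mol: the two values count as about the same; both barriers are in electronic energy in the gas phase. For the third, from B3LYP-D3(BJ)/def2-SVP to ωB97X-D/6-311+G(d,p)//B3LYP-D3(BJ)/def2-SVP the barrier, counted from the minimum at the reactant end of the path, moves by 0.6 kcal/mol: the two values count as about the same; both barriers are in electronic energy in the gas phase. The fourth completes the series: from B3LYP-D3(BJ)/def2-SVP to ωB97X-D/def2-SVP//B3LYP-D3(BJ)/def2-SVP the barrier, counted from the minimum at the reactant end of the path, moves by 0.5 kcal/mol: the two values count as about the same; both barriers are in electronic energy in the gas phase.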